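The forecaster saw the two drawn structures, the list of bonds that change, and the method to be applied; it saw no computed energy, length or bond order. The reactant is `[H]/N=C/[N+](=O)C(=C)[O-]`, and with labels the step reads `[H]/N=[CH:6]/[N+:9](=[O:1])[C:7]([O-:2])=[CH2:4]>>[H]/N=[CH:6]/[O:2][C:7](=[CH2:4])[N:9]=[O:1]`. As drawn, N9 carries a formal positive charge and is bonded to O1, to C6 and to C7, while O2 carries the formal negative charge and sits on C7. In the product `[H]/N=[CH:6]/[O:2][C:7](=[CH2:4])[N:9]=[O:1]` both formal charges are gone. C6-O2 forms and C6-N9 breaks, so the imine carbon C6 moves from nitrogen to oxygen across C7.

The forecaster reasoned that the cancelling of the two formal charges would give the step a strong driving force. It pictured a closed transition state in which O2 would approach C6 while C6 is still attached to N9. The forecaster argued that the imine group on C6 should support the partly bonded carbon during the shift. It expected the tight geometry of such a shift to cost energy, and it thought that this cost should offset the driving force in the barrier. The forecaster assumed that both partial bonds to C6 would have to be developed together, and it guessed that both would be stretched to almost equal values. Weighing the driving force against that geometric demand, one would expect a transition state of central character.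

The geometry comes before the energies. The migrating carbon starts with C6-N9 measuring 1.46 Å at the reactant end of the path, and the optimised saddle point has C6-N9 measuring 1.84 Å at the transition state. On this breaking bond, the forecast of 1.95 Å for C6-N9 came out 0.11 Å too long, which counts as a hit. The new bond to oxygen appears there as C6-O2 measuring 1.83 Å, on its way to C6-O2 measuring 1.36 Å at the product end of the path. The blind forecast of 2.00 Å for C6-O2 at the transition state came out 0.17 Å too long.

How far each bond has come is a matter of bond orders, and a convention is needed: by bond order is meant the Wiberg bond order in the IAO basis, by charge the IAO charge, at B3LYP-D3(BJ)/def2-SVP. At the saddle point the calculation finds a bond order of 0.43 for C6-O2 at the transition state and a bond order of 0.48 for C6-N9. In terms of progress, C6-O2 stands at 41% of its change in bond order, and C6-N9 stands at 50% of its change in bond order. On average the two forming and breaking bonds stand at 45% of their change in bond order, and along the path the bonds change in one stage. As to the position of the saddle point along the path, the blind forecast that the transition state would be central holds: the transition state is central.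

The charges on the atoms involved can be followed in pairs. O2 carries -0.51 e on O2 at the reactant end of the path and -0.44 e on O2 at the transition state. For the migrating carbon the values are 0.09 e on C6 at the reactant end of the path and 0.17 e on C6 at the transition state.

The energies remain, and their convention is stated once: barriers are counted from the minimum at the reactant end of the path; unless something else is named they are given in electronic energy, in the gas phase, at M06-2X/def2-TZVP//B3LYP-D3(BJ)/def2-SVP. The step as a whole comes with a reaction energy of -27.4 kcal/mol in electronic energy between the minima at the two ends of the path at M06-2X/def2-TZVP//B3LYP-D3(BJ)/def2-SVP in the gas phase. The method used for the geometries itself yields a barrier of 24.3 kcal/mol in electronic energy above the minimum at the reactant end of the path at B3LYP-D3(BJ)/def2-SVP in the gas phase. A second single-point method returns a barrier of 19.3 kcal/mol in electronic energy above the minimum at the reactant end of the path at ωB97M-V/def2-TZVP//B3LYP-D3(BJ)/def2-SVP in the gas phase. The reference value is a barrier of 20.8 kcal/mol in electronic energy above the minimum at the reactant end of the path at M06-2X/def2-TZVP//B3LYP-D3(BJ)/def2-SVP in the gas phase. Against that value, the blind forecast of 22.0 kcal/mol for the barrier in electronic energy above the minimum at the reactant end of the path at M06-2X/def2-TZVP//B3LYP-D3(BJ)/def2-SVP in the gas phase came out 1.2 kcal/mol too high, which counts as a hit.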